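The bonds to be made and broken stand in this reaction: `O=[C:7]=[CH:9]/[CH:4]=[C:3](/c1ccc(F)cc1)[CH:5]=[CH2:1]>>O=[C:7]1[CH2:1][CH:5]=[C:3](c2ccc(F)cc2)[CH:4]=[CH:9]1`. One new bond forms, C7-C1, and no bond breaks outright. Every other change is a change of order along one carbon skeleton. C7 is the ketene carbon, doubly bonded to oxygen and to C9, and C1 is the methylene end of the vinyl group on C3.

What does the open chain look like? Six carbons make up the chain: C7 is bonded to C9, C9 to C4, C4 to C3, C3 to C5 and C5 to C1. Double bonds stand at C7-C9, C4-C3 and C5-C1, and the single bonds C9-C4 and C3-C5 lie between them. The fluorophenyl group stands on C3. The double bond C4-C3 is drawn with C9 and C5 on the same side and the fluorophenyl group opposite C9, so the arms that end in C7 and C1 lie on one side of that bond.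

What becomes of the other bonds once the two ends are joined? Walk along the chain from C7. C7-C1 forms, and the chain closes into a ring. C7 now has a new partner, and C7-C9 drops to a single bond. C9-C4 rises to a double bond. C4-C3 drops to a single bond. C3-C5 rises to a double bond. C5-C1 drops to a single bond, and the walk ends where it began.

What stands at the end? A ring ketone of six carbons, in the order C7, C1, C5, C3, C4, C9. The carbon-oxygen double bond on C7 stays. C1 keeps both its hydrogens and now lies between C7 and C5. C9, C4 and C5 keep theirs too, so no hydrogen moves. The fluorophenyl group stays on C3, which lies across the ring from C7.

No structure was relaxed in a solvent: each number there rests on single points at the gas-phase geometries and is set against the gas phase; energies are electronic, at B3LYP-D3(BJ)/def2-SVP, the barrier counted from the minimum at the reactant end of the path; 0.5 kcal/mol or less counts as about the same. The calculation finds a barrier of 6.8 kcal/mol in the gas phase for the closure of the ring.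

In acetonitrile the conductor-like model lowers the barrier by 0.4 kcal/mol and SMD lowers it by 0.7 kcal/mol: the first counts as about the same as in the gas phase. In toluene the conductor-like model lowers the barrier by 0.2 kcal/mol and SMD lowers it by 0.5 kcal/mol: both count as about the same as in the gas phase. Acetonitrile and toluene leave the barrier about where the other does, 0.2 kcal/mol apart, both in the conductor-like model.

By charge is meant the IAO charge. The labelled atoms are the carbons C7, C9, C4, C3, C5 and C1 of the open chain as drawn; at them C7-C1 forms, each of C9-C4 and C3-C5 rises to a double bond, and each of C7-C9, C4-C3 and C5-C1 drops to a single bond. The labelled atoms bear about as much charge, whatever its sign, at the transition state as at the reactant end of the path. Of every 100 steps computed alike whose labelled atoms bear about as much charge, signs aside, at the transition state, acetonitrile in the conductor-like model lowers the barrier in 48, leaves it about the same in 35 and raises it in 17: this step is one of the 35 with about the same barrier; in SMD acetonitrile lowers this step's barrier.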